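`CC(C)(C)/[CH:7]=[CH:1]/[CH2:2][O:4][CH:5]=[CH2:9]>>CC(C)(C)[C@H:7]([CH2:9][CH:5]=[O:4])[CH:1]=[CH2:2]`

`CS/[CH:7]=[CH:1]/[CH2:2][O:4][CH:5]=[CH2:9]>>CS[C@@H:7]([CH2:9][CH:5]=[O:4])[CH:1]=[CH2:2]`

The two reactions shown share their class: either one, taken from left to right as drawn, is a Claisen-type [3,3]-sigmatropic rearrangement of an allyl vinyl or allyl aryl ether, sulfide or amine.

The tert-butyl member carries a tert-butyl group on C7 where the methylthio member carries a methylthio group, bonded through its sulfur; that is the one change between the two structures. On the left-hand side of each reaction stands an open-chain ether: O4 joins a vinyl unit, C5 and C9, to an allyl unit, C2, C1 and C7, with the double bond between C1 and C7. On the right-hand side stands an aldehyde with a terminal alkene: the carbonyl is C5 and O4, the chain runs from C5 through C9 to C7, and C7 bears a vinyl unit made of C1 and C2. The bond changes are the same in both members. C9-C7 forms, a new carbon-carbon bond, and O4-C2 breaks, which removes the ether link. C5-O4 rises to a double bond, as does C2-C1, while C9-C5 drops to a single bond and so does C1-C7. On the left-hand side the changed group sits on C7, one of the atoms whose bonds change: an alkene carbon, at the end of the allyl unit remote from O4. On the right-hand side it sits on the same atom, now a saturated carbon bonded to C9, C1, the group and one hydrogen.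

Structures are not part of the comparison: reactants and products are the gas-phase ones in both media; right-hand side less left-hand side, taken between the reactant and the product, each at its lowest located minimum: that is either member's reaction energy; what is compared throughout is the electronic reaction energy at B3LYP-D3(BJ)/def2-SVP; reaction energies are ranked with their signs, the more negative being the lower, and not ranked at 1.0 kcal/mol or less apart.

Taken in the gas phase, the reaction energy is -13.0 kcal/mol in the tert-butyl member's case and -14.5 kcal/mol in the methylthio member's; the two differ by 1.5 kcal/mol, with the methylthio member the lower.

The tert-butyl member has a reaction energy of -14.7 kcal/mol in a conductor-like polarizable continuum model of acetonitrile, the methylthio member one of -15.9 kcal/mol: the methylthio member is lower in reaction energy by 1.2 kcal/mol.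

The difference, the methylthio member's reaction energy less the tert-butyl member's, is itself a reaction energy: that of a formal exchange, the methylthio member's reaction run forwards and the tert-butyl member's run backwards.

The shifts from the gas phase to the conductor-like model of acetonitrile are -1.7 kcal/mol (the tert-butyl member) and -1.4 kcal/mol (the methylthio member); the difference reads -1.5 kcal/mol in the gas phase and -1.2 kcal/mol in the conductor-like model of acetonitrile and so changes by 0.3 kcal/mol.

Within the class (1,477 counted pairs from 1,515 reactions), by size, reaction energies shift by 1.1 kcal/mol in the median and differences change by 0.5 kcal/mol; eight in ten differences change by no more than 1.1 kcal/mol; a lower member can be named in the gas phase in 1,083 pairs: in the conductor-like model of acetonitrile the same member is lower in 952, the other in none, and the call is too close in 131; this pair was itself counted.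

For one more pair from the class, the difference in the gas phase serves as the estimate in the conductor-like model of acetonitrile, to within 1.1 kcal/mol eight times out of ten; the lower member stays the lower in 952 of 1,083 pairs that can be ranked; single reaction energies are shifted at least twice as much, 1.1 kcal/mol against 0.5 kcal/mol in the median; the 1.1 kcal/mol reflects how the differences scatter, not how accurate the continuum model is.

The rule, applied to this pair, misses by 0.3 kcal/mol, within the 1.1 kcal/mol allowed; the methylthio member stays the lower member, in the gas phase and in the conductor-like model of acetonitrile.

How often such an estimate holds was counted on some computed cases of the class; for further cases it may hold less often.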